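Let us start with what you can read off the drawings. The acid `C[C:7](=[O:2])O` carries a methyl group and a hydroxyl group on C7, and C7 is double-bonded to O2. The carbodiimide `N=[C:5]=[NH:1]` has its middle carbon C5 held between two nitrogens by double bonds, and N1 is one of them. With labels the whole step is `C[C:7](O)=[O:2].N=[C:5]=[NH:1]>>[H]/N=[C:5]1\[O:2][C:7](C)(O)[NH:1]1`.

Which bonds change? C7-N1 forms and O2-C5 forms, so a ring of four atoms closes. C7-O2 drops to a single bond, and N1-C5 drops to a single bond. In the product C7 holds four neighbours: the methyl group, the hydroxyl group, O2 and N1. C5 keeps its double bond to the nitrogen outside the ring.

What would one expect from the structures alone? A forecaster who saw no numbers reasoned that C5 should be the electrophilic site, since it sits between two nitrogens. It reasoned that O2 should be the nucleophilic site of the acid. O2 was therefore expected to reach C5 ahead of the other contact, and charge would then build on N1. The forecaster thought that N1 would close onto C7 afterwards, because C7 would have to pyramidalize and give up its double bond, which the forecaster judged costly. The forecaster pictured one transition state but two stages within the one barrier. The forecaster argued that the small ring should make the step uphill, and that this should push the transition state to the product side. With no catalyst and no proton transfer to help, the forecaster expected a high barrier.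

Now walk the path yourself. Two conventions are needed: bond orders are Wiberg bond orders in the IAO basis and charges are IAO charges, and barriers are counted from the complex of the two partners; unless something else is named they are given in electronic energy, in the gas phase, at B3LYP-D3(BJ)/def2-SVP.

Look at the two new contacts on the way up. The calculation gives this much: 23% into the stretch of the path in which the bonds change, the electronic energy at B3LYP-D3(BJ)/def2-SVP in the gas phase stands at 34.2 kcal/mol above the complex of the two partners; C7-N1 is 2.18 Å long (bond order 0.10), O2-C5 is 1.96 Å long (0.17).

How high is the top? The calculation gives a barrier of 44.0 kcal/mol in electronic energy above the complex of the two partners at B3LYP-D3(BJ)/def2-SVP in the gas phase. Beside it stands a barrier of 43.9 kcal/mol in electronic energy above the complex of the two partners at ωB97M-V/def2-TZVP//B3LYP-D3(BJ)/def2-SVP in the gas phase. On the height, the blind forecast of 36.0 kcal/mol for the barrier in electronic energy above the complex of the two partners at B3LYP-D3(BJ)/def2-SVP in the gas phase came out 8.0 kcal/mol too low.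

Where on the path does that top lie? By the calculation, the transition state lies at 47% of the stretch of the path in which the bonds change. On the position, the blind forecast that the transition state would be late does not hold: judged by how far the bond changes have come, the transition state is central.

Next, watch each new bond by itself. In the calculation O2-C5 is half changed at 50% of the stretch of the path in which the bonds change, and C7-N1 is half changed at 59% of that stretch. On the sequence, the blind forecast that O2-C5 would change before C7-N1 along the path has the numbers leaning in its favour: they put O2-C5 ahead, though not by enough on every measure for a firm call. On the shape of the path, the forecast that the path would run in two stages does not hold: along the path the bonds change in one stage.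

Finally, look at the closed ring at the product end. There the calculation has it that 100% into the stretch of the path in which the bonds change, the electronic energy at B3LYP-D3(BJ)/def2-SVP in the gas phase stands at 13.0 kcal/mol above the complex of the two partners; C7-N1 is 1.51 Å long (bond order 0.91), O2-C5 is 1.41 Å long (0.94).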